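In `C[C@H:3]1[C:8](=O)[CH:9]=[C:1]1c1ccccc1>>C/[CH:3]=[C:1](/c1ccccc1)[CH:9]=[C:8]=O`, C3 is the ring carbon that carries a methyl group and a hydrogen, with its configuration drawn; C1, its neighbour, carries the phenyl group; C8 is the carbonyl carbon; and C9 carries a single hydrogen. The reactant is a cyclic ketone with four atoms in its ring and one double bond inside that ring. Going round this ring, C3 is joined by single bonds to C8 and to C1, C8 by a single bond to C9, and C9 by the double bond to C1. The ring opens as C8-C3 breaks. In the same step, C9-C1 drops to a single bond, while C1-C3 and C8-C9 each rise to a double bond. The product is an open-chain ketene, in which C8 now bears two double bonds, one to its oxygen and one to C9. The new double bond at C3 is stereogenic, and it is drawn with the methyl group and the phenyl group on opposite sides. A card (the numbers of one class's reactions, counted together) of this reaction's class rests on 40 reactions that we have computed ourselves; each is, as drawn, an electrocyclic ring opening of a cyclobutenone to a vinylketene; without exception they start from a 4-methylcyclobutenone with a group at position 3; of each the card counts the path that forms the new stereogenic double bond in the (E) form. A barrier counts from the minimum at the reactant end of the path; all energies are electronic, at ωB97M-V/def2-TZVP//B3LYP-D3(BJ)/def2-SVP in the gas phase. On the card the middle eight tenths of the barriers run from 28.8 kcal/mol to 32.1 kcal/mol, around a median of 31.4 kcal/mol. The card's test on itself: each member is left out in turn and given the median of the others; the mean absolute error is 1.0 kcal/mol, and 78% of the estimates lie within two kcal/mol. Made without this reaction, the estimate is 31.4 kcal/mol. The calculation on this reaction itself puts the barrier at 31.4 kcal/mol. Against the card's middle eight tenths this barrier lies inside the span. The estimate meets the calculated barrier to the tenth; the card's mean error is 1.0 kcal/mol. At the saddle point, for C8-C3 eight of ten of the card's reactions have 2.09 Å to 2.14 Å, the card estimates 2.11 Å, and the calculation gives 2.11 Å.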